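`CC(=O)[N-:8]/[N+:3](C)=[N:1]/C(F)(F)F.CC(=O)[C:2]#[CH:6]`

The reacting atoms at the saddle point form a ring of five atoms, N8, N3, N1, C2 and C6, in this step: `CC(=O)[N-:8]/[N+:3](C)=[N:1]/C(F)(F)F.CC(=O)[C:2]#[CH:6]>>CC(=O)[N:8]1[N:3](C)[N:1](C(F)(F)F)[C:2](C(C)=O)=[CH:6]1`. The step drawn here, read from left to right, is a 1,3-dipolar cycloaddition of an azimine to an alkyne.

Reading the left side of the drawing: N8 carries an acetyl group and the formal negative charge, N3 carries a methyl group and the formal positive charge, and N1 carries the trifluoromethyl group. In the other molecule, C2 carries an acetyl group and C6 is the terminal carbon with its hydrogen. Two new bonds form, N1-C2 and N8-C6. N1-N3 drops to a single bond, and C2-C6 is drawn triple on the left and double on the right.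

The saddle point and the minima on both sides were optimised at B3LYP-D3(BJ)/def2-SVP in gas phase; every other level in these notes is a single point on those geometries. What does going to another level do to the barrier of this one saddle point? And how high is the barrier at each level? Unless something else is named, an energy here is an electronic energy at B3LYP-D3(BJ)/def2-SVP in the gas phase, and a barrier is counted from the separated molecules.

Shifts now, barriers behind them. At B3LYP-D3(BJ)/def2-SVP, in electronic energy, the D3(BJ) dispersion term lowers the barrier, counted from the separated molecules, by 8.3 kcal/mol. Then the second shift: in electronic energy in the gas phase, the change from B3LYP-D3(BJ)/def2-SVP to M06-2X/6-311+G(d,p)//B3LYP-D3(BJ)/def2-SVP raises the barrier, counted from the separated molecules, by 6.0 kcal/mol.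

With the shifts noted, how high is the barrier itself? The geometry's own level comes out with a 2.4 kcal/mol barrier in electronic energy above the separated molecules at B3LYP-D3(BJ)/def2-SVP in the gas phase. The opening single point has a 10.7 kcal/mol barrier in electronic energy above the separated molecules at B3LYP/def2-SVP//B3LYP-D3(BJ)/def2-SVP in the gas phase. Next comes an 8.3 kcal/mol barrier in electronic energy above the separated molecules at M06-2X/6-311+G(d,p)//B3LYP-D3(BJ)/def2-SVP in the gas phase. The last level carries two numbers, a 1.4 kcal/mol barrier in electronic energy above the separated molecules at PBE0-D3(BJ)/def2-SVP//B3LYP-D3(BJ)/def2-SVP in the gas phase, and an 11.8 kcal/mol barrier in electronic energy above the complex of the two partners at PBE0-D3(BJ)/def2-SVP//B3LYP-D3(BJ)/def2-SVP in the gas phase. The depth of the complex is no sharp number here: in a double-zeta basis close partners borrow each other's basis functions, and that lowers both the complex and the transition state by a few kcal/mol against the separated molecules.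

Now the reaction energies for the drawn step, in the same order of levels. The geometry's own level has a reaction energy in electronic energy between the separate, relaxed molecules of the two sides at B3LYP-D3(BJ)/def2-SVP in the gas phase that comes to -74.0 kcal/mol. The opening single point gives a reaction energy in electronic energy between the separate, relaxed molecules of the two sides at B3LYP/def2-SVP//B3LYP-D3(BJ)/def2-SVP in the gas phase that comes to -65.6 kcal/mol. Next in my notes stands a reaction energy in electronic energy between the separate, relaxed molecules of the two sides at M06-2X/6-311+G(d,p)//B3LYP-D3(BJ)/def2-SVP in the gas phase that comes to -72.4 kcal/mol. The last entry is a reaction energy in electronic energy between the separate, relaxed molecules of the two sides at PBE0-D3(BJ)/def2-SVP//B3LYP-D3(BJ)/def2-SVP in the gas phase that comes to -83.2 kcal/mol.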